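`Cc1[n:1][c:6]2[n:9]([n:2]cc2c([nH]1)=O)-[c:5]1[c:7]([Cl:8])cc(c[c:4]1[Cl:3])Cl`

The part that moves is the bond N9-C5, and your question was about the turn around it. That bond joins a benzene ring carrying chlorines to a nitrogen of a fused pair of rings.

`Cc1[n:1][c:6]2[n:9]([n:2]cc2c([nH]1)=O)-[c:5]1[c:7]([Cl:8])cc(c[c:4]1[Cl:3])Cl`

What happens here is a biaryl-type turn through the plane. Picture the chlorinated ring as a wheel on that bond, with start and end drawn alike. The geometries and energies were produced by OrbMol v2 (a neural network potential). Now read the drawing atom by atom. Next to the axis, N2 is bare, C6 belongs to a fused ring, C7 bears a chlorine and C4 bears a chlorine. Going through the plane brings C6 past C7 and N2 past C4.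

The forecaster, holding only the drawing and the motion, saw chlorines on both C4 and C7 and judged that N2 aimed a lone pair at the chlorine on C4, while N1 leaned another lone pair toward the chlorine on C7. It reasoned that overlap between the rings could not compete with steric and electrostatic repulsion, and that the electron-poor chlorinated ring had little to gain from such overlap anyway, so the start had to lie close to perpendicular, with a slight tilt allowed because the flanks differed. Forcing the rings flat, it thought, pressed Cl3 into the lone pair of N2 and Cl8 into the region of C6 and N1. It reckoned that the ring holding N9 splayed its exterior angles and gave more room than a larger partner ring would, which kept the barrier well below that of a biaryl with chlorines on every ortho position. Still, it judged that the fused ring made the C6 side much tighter than a simple ring hydrogen would. It pictured the flat form bending the chlorines outward, widening angles at C5 and puckering a little, and with lone pairs pushing on both sides it settled on a substantial barrier.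

Here is what the calculation found. Numbers mean gas-phase electronic energy, counted from the starting minimum. The turn takes a climb of 29.3 kcal/mol to the saddle point. The path started from one starting conformer. End minus start comes to 0.0 kcal/mol, and the two count as level.

Next, follow the geometry along the path. The twist of one ring against the other is about 80° before the turn, 5° in the transition structure and about 80° after the turn. At the transition state the torsion C6-N9-C5-C4 comes to -177°. N9-C5 moves from 1.41 Å before the turn to 1.44 Å at the saddle and to 1.41 Å after the turn. The angle N2-N9-C5 passes from 121° through 114° at the saddle to 121°. On the edge where C6 faces C7, the closest contact at the saddle point is N1···Cl8 at 2.80 Å. Where N2 passes C4, the nearest approach is N2···Cl3 at 2.71 Å.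

The forecast can now be scored. On the barrier the forecaster gave 22.0 kcal/mol, which is 7.3 kcal/mol too low. On the twist at the start the forecaster said 83°, which is about 3° too wide.

Keep in mind where these numbers come from. The potential imitates ωB97M-V/def2-TZVPD. A final look at the drawing finishes the answer. One ring is symmetric about the axis in the drawing, so a turn in the opposite sense brings equivalent atoms together; it was not computed.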